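Which bonds have to be made and which have to be broken in `COC(=O)[C:6](/[CH:7]=[N:8]/c1ccco1)=[N+:3]=[N-:5]>>COC(=O)[c:6]1[cH:7][n:8](-c2ccco2)[n:5][n:3]1`? Start with N8 and N5: on the left these two atoms have no bond to each other, and on the right they are neighbours, so N8-N5 forms. That is the one new bond of the step, and no bond between the labelled atoms breaks outright.

The step drawn here, read from left to right, is a ring closure of an alpha-diazoimine to a 1,2,3-triazole.

What do you have on the left? Take `COC(=O)[C:6](/[CH:7]=[N:8]/c1ccco1)=[N+:3]=[N-:5]` and read it from C6. C6 carries the diazo unit, with N3 as the inner nitrogen, formally positive, and N5 as the outer nitrogen, formally negative. C6 also bears a methyl ester group, and it is singly bonded to C7. C7 carries one hydrogen and is doubly bonded to N8. N8 bears a furan ring, attached through the ring carbon next to the furan oxygen. Now walk along the chain and you count N5, N3, C6, C7, N8: five atoms in a row, and the new bond joins the two ends of that row.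

What do you have on the right? The product `COC(=O)[c:6]1[cH:7][n:8](-c2ccco2)[n:5][n:3]1` is a five-membered ring of three nitrogens and two carbons, with no formal charges. Go round it and you meet C6, C7, N8, N5, N3, and then C6 again.

Where have the groups gone? Nowhere: the methyl ester group is still on C6, the hydrogen is still on C7, and the furan ring is still on N8, where it now stands on a ring nitrogen. N5 and N3 carry no group on either side of the arrow.

And the bonds already there? Write the ring with alternating double bonds and you can read them off. C7-C6 rises to a double bond. N8-C7 drops to a single bond, and so does C6-N3. N3 and N5 stay joined to each other, and in the ring they sit between N8 and C6.

Counted from the minimum at the reactant end of the path, the energies are electronic, at B3LYP-D3(BJ)/def2-SVP in the gas phase; how far a bond has come is measured by the share made of its change in Wiberg bond order from end to end of the path. This step's barrier is 9.6 kcal/mol and its reaction energy -6.8 kcal/mol. At the saddle point N8-N5 measures 2.06 Å (bond order 0.43). There the forming bond has come 34% of its way; in its class, 54 steps computed alike, the median is 20% and eight of ten lie between 16% and 23%: this step lies over the upper end of that span. Of these steps the half with a reaction energy of -22.4 kcal/mol or under has its saddle points at a median of 19%, the other half at 21%: in this class the bonds have come less far at the saddle points of the more downhill steps; this step is of the less downhill half. Its class beside two others computed alike, in the order of their median reaction energies; each gives that median and the median of how far the bonds have come at the saddle points: 222 steps of the kind a diimide reduction of an alkene: -71.4 kcal/mol, 21%; this step's own class, 54 steps: -22.4 kcal/mol, 20%; 46 steps of the kind a 1,3-shift of a silyl group from nitrogen to oxygen: +9.2 kcal/mol, 51%. On a next step of this step's class allow for 4 points to either side of the class's median: eight of ten or more of its steps lie within that; less far the more downhill that next step is.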